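I start from what the forecaster could see: the structures, the bonds that change, the level and the medium. Every number of the calculation stayed hidden from it. I take the same seat and look at the drawing. The reaction is `COC(=O)Cc1cccc[n:2]1.[CH2:4]1[O:8][O:7]1>>COC(=O)Cc1cccc[n+:2]1[O-:8].[CH2:4]=[O:7]`. As drawn, from left to right, this step is an oxidation of a pyridine at nitrogen to its N-oxide by a dioxirane. Partner A is `COC(=O)Cc1cccc[n:2]1`, which bears N2, and partner B is `[CH2:4]1[O:8][O:7]1`, which bears C4, O7 and O8.

I read partner A. It has a six-membered ring with N2 in it. The carbon next to N2 carries a methylene, and that methylene carries the ester group. Now partner B. It is a three-membered ring of C4, O7 and O8. O7 and O8 are bonded to each other, and each of them is bonded to C4. Next, the drawn changes. N2-O8 forms. O8-O7 breaks. O8-C4 breaks. O8 ends up on N2 in `COC(=O)Cc1cccc[n+]1[O-]`. C4 and O7 leave as `C=O`. I commit to that reading before any energy appears.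

Now the forecaster's line of thought. It reasoned that the lone pair of N2 should attack O8. The forecaster pictured the oxygen-oxygen bond opening as density flowed into its antibonding orbital. It judged that this weak bond should make O8 highly electrophilic. It thought that N2 should be a good nucleophile. It assumed that the arm with the ester group would reduce that nucleophilicity only weakly. The forecaster reasoned that both partners should make the attack easy. It argued that two molecules joining into one would add a cost in free energy. It expected O8-O7 to be clearly stretched at the transition state. It expected O8-C4 to be stretched only slightly. The forecaster reasoned that a large release of energy and an intact O8-C4 should place the transition state early.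

I leave the forecast here and open the calculation. The setting, unless another is named: free energy (harmonic, 1 atm), ωB97M-V/def2-TZVP//B3LYP-D3(BJ)/def2-SVP, the gas phase, with a barrier measured from the separated molecules. I want the saddle point, and it has a single imaginary frequency of 399i cm-1. The path has a single stage. What does it cost to get there? I split the electronic energy between the partners. The electronic distortion energy of partner A at B3LYP-D3(BJ)/def2-SVP in the gas phase, 3.7 kcal/mol, is smaller than that of partner B, 29.6 kcal/mol. The 3.7 kcal/mol of electronic energy to distort partner A, the 29.6 kcal/mol of electronic energy to distort partner B and the electronic interaction energy of -30.8 kcal/mol between them add up to the barrier of 2.5 kcal/mol in electronic energy above the separated molecules at B3LYP-D3(BJ)/def2-SVP in the gas phase. Now I turn to free energy. Passing to it, I find a barrier of 16.8 kcal/mol at B3LYP-D3(BJ)/def2-SVP in the gas phase, in free energy (harmonic, 1 atm), above the separated molecules. The calculation arrives at a barrier of 30.2 kcal/mol at ωB97M-V/def2-TZVP//B3LYP-D3(BJ)/def2-SVP in the gas phase, in free energy (harmonic, 1 atm), above the separated molecules. The blind forecast of 17.0 kcal/mol for the barrier in free energy (harmonic, 1 atm) above the separated molecules at ωB97M-V/def2-TZVP//B3LYP-D3(BJ)/def2-SVP in the gas phase proved 13.2 kcal/mol too low. Between the two sides of the step I note a -29.2 kcal/mol reaction energy at ωB97M-V/def2-TZVP//B3LYP-D3(BJ)/def2-SVP in the gas phase, in free energy (harmonic, 1 atm), between the separate, relaxed molecules of the two sides.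

Now the lengths, one bond at a time. I begin with the peroxide bond. It goes from O8-O7 at 1.49 Å at the reactant end of the path to O8-O7 at 1.93 Å at the transition state. The forecast of 1.92 Å for O8-O7 proved 0.01 Å too short, which counts as a hit. Next comes the carbon-oxygen bond of the ring that has to break. The path takes it from O8-C4 at 1.38 Å at the reactant end of the path to O8-C4 at 1.44 Å at the transition state. The forecast of 1.48 Å for O8-C4 proved 0.04 Å too long, which counts as a hit. The new bond remains. I read N2-O8 at 1.81 Å and N2-O8 at 1.27 Å at the product end of the path.

What about the electrons? Bond orders are Wiberg bond orders in the IAO basis and charges are IAO charges, at B3LYP-D3(BJ)/def2-SVP. The frontier orbitals come next. The gap from the HOMO of partner A to the LUMO of partner B at B3LYP-D3(BJ)/def2-SVP, 6.2 eV, is smaller than the gap from the HOMO of partner B to the LUMO of partner A at B3LYP-D3(BJ)/def2-SVP, 6.9 eV. I follow the charge across the two partners. Partner A has given up 0.44 e of charge at the transition state, and partner B has taken up 0.44 e of charge at the transition state. Where does it land? I go atom by atom. For the ring nitrogen I read N2 with a charge of -0.29 e at the reactant end of the path and N2 with a charge of -0.03 e at the transition state. For the oxygen that stays with carbon I read O7 with a charge of -0.24 e at the reactant end of the path and O7 with a charge of -0.48 e at the transition state.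

One question remains: how far has each bond come? The saddle point carries a bond order of 0.49 for N2-O8, a bond order of 0.46 for O8-O7 and a bond order of 0.85 for O8-C4. Beside them stands a bond order of 1.15 for O7-C4. I convert these into progress. For the new bond, N2-O8 has covered 39% of the way to its product bond order. For the peroxide bond, O8-O7 has covered 53% of the way to its product bond order. The third bond gives the contrast: O8-C4 has covered 11% of the way to its product bond order. I write the sequence down as well: along the path O8-C4 lags behind O8-O7. For the step as a whole, the three forming and breaking bonds have made 34% of their change in bond order on average at the transition state. The blind forecast that the transition state would be early holds: this is an early transition state.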